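`CC(C)O[C@@H:1]1[C:7](C)=[CH:4][S:9]1`

I start with the drawing. C1 carries the isopropoxy group through oxygen, plus one hydrogen, and it is bonded to S9 and C7. C7 carries a methyl group. C4 carries one hydrogen and is double-bonded to C7. S9 links C4 back to C1. The ring has four atoms.

The step as drawn is `CC(C)O[C@@H:1]1[C:7](C)=[CH:4][S:9]1>>CC(C)O/[CH:1]=[C:7](\C)[CH:4]=[S:9]`. The step drawn here, read from left to right, is a four-electron ring opening of a 2H-thiete. I read the changes off the two sides. S9-C1 breaks. S9-C4 rises to a double bond, C7-C1 rises to a double bond, and C4-C7 drops to a single bond. The isopropoxy group now stands on a carbon-carbon double bond, and sulfur stands double-bonded to C4.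

What height should I look for? The forecaster reasoned that the carbon-sulfur bond was long and weak. It thought the isopropoxy oxygen on C1 would ease the stretch by donating a lone pair. The forecaster judged that both features should make the opening easier than that of an all-carbon ring. It expected the loss of the four-membered ring to release energy. The forecaster thought the weak pi bond between C4 and S9 should limit that drive, so a moderately exothermic step should result.

I need a convention before any number. What follows is electronic energy at ωB97M-V/def2-TZVP on geometries from B3LYP-D3(BJ)/def2-SVP in the gas phase wherever nothing else is named, with each barrier counted from the reactant at its lowest located minimum. The calculation finds a barrier of 14.4 kcal/mol in electronic energy above the reactant at its lowest located minimum at ωB97M-V/def2-TZVP//B3LYP-D3(BJ)/def2-SVP in the gas phase for this opening. On that height, the blind forecast of 25.0 kcal/mol for the barrier in electronic energy above the reactant at its lowest located minimum at ωB97M-V/def2-TZVP//B3LYP-D3(BJ)/def2-SVP in the gas phase was 10.6 kcal/mol too high.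

Now I walk through the kinds of energy, one at a time. The zero-point term brings in a barrier of 13.8 kcal/mol in electronic energy with zero-point energy above the reactant at its lowest located minimum at ωB97M-V/def2-TZVP//B3LYP-D3(BJ)/def2-SVP in the gas phase. Next in line is a barrier of 13.7 kcal/mol in enthalpy above the reactant at its lowest located minimum at ωB97M-V/def2-TZVP//B3LYP-D3(BJ)/def2-SVP in the gas phase. Then I commit to a barrier of 13.7 kcal/mol in free energy (harmonic, 1 atm) above the reactant at its lowest located minimum at ωB97M-V/def2-TZVP//B3LYP-D3(BJ)/def2-SVP in the gas phase. Going from electronic energy to free energy (harmonic, 1 atm) at B3LYP-D3(BJ)/def2-SVP in the gas phase moves the barrier, counted from the reactant at its lowest located minimum, by 0.7 kcal/mol, which counts as about the same. With the low modes treated apart, I note a barrier of 13.8 kcal/mol in free energy (low modes after Grimme, 1 atm) above the reactant at its lowest located minimum at ωB97M-V/def2-TZVP//B3LYP-D3(BJ)/def2-SVP in the gas phase.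

The standard state is the reference concentration for which a free energy is quoted, a fixed pressure for a gas or a fixed molarity for a dissolved species. At the molar reference the harmonic figure stands as a barrier of 13.7 kcal/mol in free energy (harmonic, 1 M) above the reactant at its lowest located minimum at ωB97M-V/def2-TZVP//B3LYP-D3(BJ)/def2-SVP in the gas phase. The low-mode counterpart is a barrier of 13.8 kcal/mol in free energy (low modes after Grimme, 1 M) above the reactant at its lowest located minimum at ωB97M-V/def2-TZVP//B3LYP-D3(BJ)/def2-SVP in the gas phase.

Now I follow the step to its end. The path closes with a -7.3 kcal/mol reaction energy in electronic energy between the minima at the two ends of the path at ωB97M-V/def2-TZVP//B3LYP-D3(BJ)/def2-SVP in the gas phase. The geometry method alone puts down a -13.4 kcal/mol reaction energy in electronic energy between the minima at the two ends of the path at B3LYP-D3(BJ)/def2-SVP in the gas phase. The final figure I note is a -9.6 kcal/mol reaction energy in electronic energy between the separate, relaxed molecules of the two sides at ωB97M-V/def2-TZVP//B3LYP-D3(BJ)/def2-SVP in the gas phase. The blind forecast of -8.0 kcal/mol for the reaction energy in electronic energy between the separate, relaxed molecules of the two sides at ωB97M-V/def2-TZVP//B3LYP-D3(BJ)/def2-SVP in the gas phase was 1.6 kcal/mol too high, which counts as a hit.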